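`CC(C)/[CH:7]=[S+:6]/[O-:1].CC(=O)OCC[C:5]#[CH:8]>>CC(=O)OCC[C:5]1=[CH:8][C@H:7](C(C)C)[S:6][O:1]1`

`CC(C)/[CH:7]=[S+:6]/[O-:1].c1cc(C[C:5]#[CH:8])co1>>CC(C)[C@@H:7]1[S:6][O:1][C:5](Cc2ccoc2)=[CH:8]1`

The two reactions drawn here belong to one class: read from left to right, each is a 1,3-dipolar cycloaddition of a sulfine (a thiocarbonyl oxide) to an alkyne.

One swap separates the two structures: the acetoxymethyl member carries an acetoxymethyl group where the 3-furyl member carries a 3-furyl group. The rest of the two alkynes is identical: a terminal triple bond between C5 and C8, a hydrogen on C8, and a methylene on C5. The swapped group hangs on that methylene, so one carbon stands between it and C5; it sits on no reacting atom but on a neighbour of one. In the acetoxymethyl member, that group is a methylene bearing the acetate oxygen. In the 3-furyl member, it is a furan ring attached through its ring carbon at position three. The sulfine is the same in both: C7 is double-bonded to S6, S6 is bonded to O1, S6 has a formal plus, O1 has a formal minus, and C7 bears an isopropyl group and a hydrogen. In both reactions, two bonds form: C7-C8 and O1-C5. C7-S6 drops to a single bond, and C8-C5 drops to a double bond. Each product is a neutral five-membered ring of O1, C5, C8, C7 and S6, with the isopropyl group on C7 and the side chain on C5.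

Gaps of 1.0 kcal/mol or less are left uncalled; every barrier below is an electronic energy in the gas phase; the zero of both barriers is the separated molecules; each structure is the one optimised at B3LYP-D3(BJ)/def2-SVP, whatever the level of its energy.

At B3LYP-D3(BJ)/def2-SVP one finds a barrier of 7.0 kcal/mol for the acetoxymethyl member and of 9.4 kcal/mol for the 3-furyl member, a gap of 2.4 kcal/mol with the acetoxymethyl member as the lower.

At B3LYP-D3(BJ)/def2-TZVP the barrier is 17.4 kcal/mol for the acetoxymethyl member and 17.2 kcal/mol for the 3-furyl member; with 0.2 kcal/mol between the two, the barriers are too close to call.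

The change from B3LYP-D3(BJ)/def2-SVP to B3LYP-D3(BJ)/def2-TZVP moves the acetoxymethyl member's barrier by +10.4 kcal/mol and the 3-furyl member's by +7.8 kcal/mol; the gap between the two, counted as the 3-furyl member's barrier less the acetoxymethyl member's, changes from +2.4 kcal/mol to -0.2 kcal/mol, by 2.6 kcal/mol.

Among 562 counted pairs that 457 reactions of the class form, barriers move by 8.1 kcal/mol in the median, gaps by 0.6 kcal/mol, each taken without its sign; in eight of ten pairs the gap moves by 1.0 kcal/mol at most; of the 276 pairs whose gap is called at B3LYP-D3(BJ)/def2-SVP, the order at B3LYP-D3(BJ)/def2-TZVP is the same in 217, the reverse in none and too close to call in 59; the count takes in this pair too.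

Where a further pair of the class comes in, the gap at B3LYP-D3(BJ)/def2-SVP stands for the gap at B3LYP-D3(BJ)/def2-TZVP, give or take 1.0 kcal/mol in eight cases of ten; against a gap's 0.6 kcal/mol, a barrier's own median move is 8.1 kcal/mol: twice as much or more; the 1.0 kcal/mol comes from the spread of the gaps' moves and says nothing of the error of either level.

Worked on this pair: a move of 2.6 kcal/mol, beyond the allowance of 1.0 kcal/mol; the acetoxymethyl member has the lower barrier at B3LYP-D3(BJ)/def2-SVP; at B3LYP-D3(BJ)/def2-TZVP the two are too close to call.

How often such an estimate holds was counted on some computed cases of the class; for further cases it may hold less often.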